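`C[Si](C)(C)[C:9]1=[CH:4][C@@H:6]2[O:10][C:8](=O)[C@H:11]1[CH:5]=[CH:7]2`

Groups first: a trimethylsilyl group sits on C9, right beside the bridgehead carbon C11, in `C[Si](C)(C)[C:9]1=[CH:4][C@@H:6]2[O:10][C:8](=O)[C@H:11]1[CH:5]=[CH:7]2>>C[Si](C)(C)[c:9]1[cH:4][cH:6][cH:7][cH:5][cH:11]1.O=[C:8]=[O:10]`. The step drawn here, read from left to right, is a retro-Diels-Alder loss of carbon dioxide from the bicyclic adduct of a 2-pyrone and an alkyne. The reactant has two bridgehead carbons, C6 and C11, each bearing one hydrogen. Three bridges join them: C9 and C4 with a double bond between them, C5 and C7 with a second double bond, and the lactone bridge of O10 and C8, where C8 also carries the carbonyl oxygen. C11 bears C8 and C6 bears O10, and C4, C5 and C7 each bear one hydrogen. Two bonds break: C11-C8 and C6-O10. The lactone bridge leaves as carbon dioxide, in which O10-C8 rises to a double bond and C8 bears its two oxygens. In the six-membered carbon ring, C11-C9, C11-C5, C4-C6 and C6-C7 gain double-bond character, while C9-C4 and C5-C7 drop to ring bonds of a benzene ring. In that new benzene ring C9 bears the silyl group and the other five carbons bear one hydrogen each. In this class one molecule passes through the saddle point; its barriers here are measured from the reactant at its lowest located minimum, at B3LYP-D3(BJ)/def2-SVP, gas phase, on that level's own geometries and harmonic frequencies. To the electronic barrier is added the change in zero-point energy, the energy that a molecule's vibrations keep even at absolute zero. -1.6 kcal/mol: that is the correction of this step, whose barrier is 13.9 kcal/mol in electronic energy and 12.3 kcal/mol with zero-point energy. Four in five of 356 counted steps of the class show a correction from -1.9 kcal/mol to -1.5 kcal/mol, median -1.7 kcal/mol; this step's correction lies inside that range. An estimate for a further step of the class: its electronic barrier with 1.7 kcal/mol taken off, give or take 0.2 kcal/mol; at least four counted steps in five bear that out. For this step the median correction gives 12.2 kcal/mol, the computed barrier 12.3 kcal/mol: a gap of 0.1 kcal/mol, inside the margin.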